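Let us put the two structures on the board, `[H]/N=C1/[N:5]=[CH:1][N:6](C)[C:2]1=C` on the left and `[H]/N=C1\[C:2](=C)[N:5]1/[CH:1]=[N:6]/C` on the right. On seeing them, the forecaster thought of a ring contraction, in which a five-membered ring would give way to a three-membered one. We can read the bookkeeping off the drawing. C2, the ring carbon that carries the exocyclic methylene group, is bonded to N6, the nitrogen with the methyl group. C1 stands between N6 and N5. The N6-C2 bond breaks and the C2-N5 bond forms. The double bond drawn at C1-N5 drops to a single bond, and N6-C1 rises to a double bond. C2, N5, C1 and N6 are the four reacting atoms.

The forecaster pictured C2 bridging both nitrogens at once as it moved across. It reasoned that the small ring, with the imine and methylene groups on neighbouring ring atoms, would lie well above the conjugated reactant in energy. From that the forecaster inferred that the transition state should come late and look like the product. It also argued that a shift of this kind across three atoms would be an unfavourable route, so the barrier should exceed the energy difference between the two ends. For the geometry, the forecaster expected the new bond to be the more advanced of the two, and it expected the breaking bond to be only slightly the longer, both as in a bridged carbon.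

Now we turn to what the calculation has for the saddle point, and we begin with geometry. In the reactant we start from N6-C2 measuring 1.40 Å at the reactant end of the path. The optimised saddle point has N6-C2 measuring 2.57 Å at the transition state. The forecast of 2.05 Å for N6-C2 came out 0.52 Å too short. The other contact of C2 is the one to N5, and here we find C2-N5 measuring 2.15 Å. On this distance, the forecast of 1.95 Å for C2-N5 came out 0.20 Å too short. The vibration that carries the molecule over the top appears as a single imaginary frequency of 327i cm-1.

Next we ask how far each bond has come, and for that we need a convention: bond orders are Wiberg bond orders in the IAO basis and charges are IAO charges, at B3LYP-D3(BJ)/def2-SVP. Then N6-C2 has covered 86% of the way to its product bond order at the transition state, while C2-N5 has covered 45% of the way to its product bond order. By this measure, the forecast that the new bond would be the more advanced does not hold. The amidine unit shows N6-C1 with a bond order of 1.72 and C1-N5 with a bond order of 1.24. For the pair that forms and breaks, the two forming and breaking bonds have made 65% of their change in bond order on average. As to where the saddle point sits along the path, the blind forecast that the transition state would be late holds: the saddle point is late.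

What remains is the energy. Our convention on the board: barriers are counted from the minimum at the reactant end of the path; unless something else is named they are given in electronic energy, in the gas phase, at ωB97M-V/def2-TZVP//B3LYP-D3(BJ)/def2-SVP. Between the two rings the calculation gives a reaction energy of 52.7 kcal/mol in electronic energy between the minima at the two ends of the path at ωB97M-V/def2-TZVP//B3LYP-D3(BJ)/def2-SVP in the gas phase. With the geometry method itself we obtain a 93.7 kcal/mol barrier in electronic energy above the minimum at the reactant end of the path at B3LYP-D3(BJ)/def2-SVP in the gas phase. A second functional yields a 99.7 kcal/mol barrier in electronic energy above the minimum at the reactant end of the path at M06-2X/def2-TZVP//B3LYP-D3(BJ)/def2-SVP in the gas phase. Our reference value is a 98.2 kcal/mol barrier in electronic energy above the minimum at the reactant end of the path at ωB97M-V/def2-TZVP//B3LYP-D3(BJ)/def2-SVP in the gas phase. The blind forecast of 48.0 kcal/mol for the barrier in electronic energy above the minimum at the reactant end of the path at ωB97M-V/def2-TZVP//B3LYP-D3(BJ)/def2-SVP in the gas phase came out 50.2 kcal/mol too low.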